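`Brc1ccc([CH2:2][C:6](=[O:5])[N-:9][Cl:1])cc1`

What sits at the reacting atoms? N9 carries a formal negative charge and a chlorine atom, Cl1, and it is bonded to the carbonyl carbon C6. C6 holds O5 as its carbonyl oxygen and, on its other side, the methylene carbon C2. C2 in turn carries a benzene ring with a bromine atom para to it. The reaction as drawn is `Brc1ccc([CH2:2][C:6](=[O:5])[N-:9][Cl:1])cc1>>Brc1ccc([CH2:2][N:9]=[C:6]=[O:5])cc1.[Cl-:1]`. The step drawn here, read from left to right, is a Hofmann rearrangement of an N-haloamide anion to an isocyanate and a halide ion.

Which bonds must change? Comparing the two sides, the new bond C2-N9 forms and C2-C6 breaks, so the methylene carbon moves from carbon to nitrogen. N9-Cl1 breaks as well, and chloride leaves as a free ion. C6-N9 rises to a double bond, which leaves C6 between N9 and O5 in the isocyanate.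

What should that cost? From the structures one would expect the shift of C2 and the loss of chloride to run as one motion. The forecaster reasoned that the negative charge on N9 would prime the nitrogen-chlorine bond to break. The forecaster reasoned that bond breaking and bond forming would be synchronous, which should keep the activation cost in check. It expected the ring to support partial positive character at C2 in the transition state.

How much energy should the step release? The forecaster reasoned that a weak nitrogen-chlorine bond would be exchanged for a strong carbon-nitrogen bond. It expected the carbonyl to become part of a very stable cumulated isocyanate. The forecaster thought that the charge would move from a delocalized amide anion to a small halide, and that the continuum would stabilize that halide well. The step should therefore run downhill.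

Now the calculation, and first the convention of its numbers. Barriers are counted from the reactant at its lowest located minimum; unless something else is named they are given in electronic energy, in a conductor-like polarizable continuum model of water, at ωB97M-V/def2-TZVP//B3LYP-D3(BJ)/ma-def2-SVP (with p functions on hydrogen); the geometries were optimised in that medium too. The climb to the saddle point comes out as a 21.8 kcal/mol barrier in electronic energy above the reactant at its lowest located minimum at ωB97M-V/def2-TZVP//B3LYP-D3(BJ)/ma-def2-SVP (with p functions on hydrogen) in a conductor-like polarizable continuum model of water. The blind forecast of 22.0 kcal/mol for the barrier in electronic energy above the reactant at its lowest located minimum at ωB97M-V/def2-TZVP//B3LYP-D3(BJ)/ma-def2-SVP (with p functions on hydrogen) in a conductor-like polarizable continuum model of water lies 0.2 kcal/mol over the calculated value and counts as a hit.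

From where is that climb counted? The reactant at its lowest located minimum is one zero. A second count starts at the end of the path itself and gives a 21.8 kcal/mol barrier in electronic energy above the minimum at the reactant end of the path at ωB97M-V/def2-TZVP//B3LYP-D3(BJ)/ma-def2-SVP (with p functions on hydrogen) in a conductor-like polarizable continuum model of water.

What do other levels make of the same saddle point? Keeping the structures of the saddle point and of the minima on both sides as B3LYP-D3(BJ)/ma-def2-SVP (with p functions on hydrogen) gave them, the barrier in electronic energy above the reactant at its lowest located minimum in a conductor-like polarizable continuum model of water is 14.1 kcal/mol at B3LYP-D3(BJ)/ma-def2-SVP (with p functions on hydrogen), 15.4 kcal/mol at B3LYP-D3(BJ)/def2-TZVP, 21.9 kcal/mol at M06-2X/def2-TZVP, 19.7 kcal/mol at PBE0-D3(BJ)/def2-TZVP and 21.8 kcal/mol at ωB97M-V/def2-TZVP.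

Where does the step lead? The path ends on a reaction energy of -35.6 kcal/mol in electronic energy between the minima at the two ends of the path at ωB97M-V/def2-TZVP//B3LYP-D3(BJ)/ma-def2-SVP (with p functions on hydrogen) in a conductor-like polarizable continuum model of water. Next comes a reaction energy of -32.4 kcal/mol in electronic energy between the separate, relaxed molecules of the two sides at ωB97M-V/def2-TZVP//B3LYP-D3(BJ)/ma-def2-SVP (with p functions on hydrogen) in a conductor-like polarizable continuum model of water. A third figure is a reaction energy of -42.8 kcal/mol in electronic energy between the minima at the two ends of the path at B3LYP-D3(BJ)/ma-def2-SVP (with p functions on hydrogen) in a conductor-like polarizable continuum model of water. The blind forecast of -35.0 kcal/mol for the reaction energy in electronic energy between the separate, relaxed molecules of the two sides at ωB97M-V/def2-TZVP//B3LYP-D3(BJ)/ma-def2-SVP (with p functions on hydrogen) in a conductor-like polarizable continuum model of water lies 2.6 kcal/mol under the calculated value.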